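In `C[C:5](=[CH2:1])[CH2:2][S:4][C:7]#[N:8]>>C[C:5]([CH2:1][N:8]=[C:7]=[S:4])=[CH2:2]`, N8-C1 has to be made and S4-C2 has to be broken. The step drawn here, read from left to right, is a [3,3]-sigmatropic rearrangement of an allylic cyanate or thiocyanate to an isocyanate or isothiocyanate.

Start with the reactant, `[CH2:1]=[C:5](C)[CH2:2][S:4][C:7]#[N:8]`, an open chain with no ring as drawn. Its allyl unit runs C1, C5, C2, and the middle carbon C5 carries a methyl group. C1 is a terminal methylene, doubly bonded to C5. C2 is a second methylene, singly bonded to C5 and carrying sulfur. S4 has two neighbours, C2 on one side and C7 on the other. C7 and N8 are the cyano group, joined by a triple bond, and N8 has no other neighbour. So C1 and C2 are the two ends of the allyl unit, while S4 and N8 are the two ends of the thiocyanate group. The bond that breaks joins C2 to S4; the bond that forms joins the other two ends, C1 and N8.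

Four further bonds change order. C5-C1 drops to a single bond and C2-C5 rises to a double bond. C7-S4 rises to a double bond and N8-C7 drops to a double bond. At the saddle point the reacting atoms form a ring of six atoms: C1, C5, C2, S4, C7 and N8.

What is new in the product, `[CH2:2]=[C:5](C)[CH2:1][N:8]=[C:7]=[S:4]`: C1 bears nitrogen, C2 is now the terminal methylene of the alkene, S4 is bonded to C7 alone, and C7 carries two double bonds. The methyl group stays on C5, and no hydrogen changes place.

Geometries from B3LYP-D3(BJ)/def2-SVP; on them electronic energies in the gas phase, barriers from the reactant at its lowest located minimum. From B3LYP-D3(BJ)/def2-SVP to B3LYP-D3(BJ)/def2-TZVP this step's barrier goes from 19.3 kcal/mol to 19.9 kcal/mol: by +0.6 kcal/mol. Its class, 165 steps computed alike, has a median of -2.1 kcal/mol for that change, with eight of ten from -2.6 kcal/mol to -0.8 kcal/mol: this step lies over the upper end of that span. What to allow for on a next step of this class computed alike: 1.3 kcal/mol around the barrier at B3LYP-D3(BJ)/def2-SVP with the class's median added, as in eight of ten or more of these steps. Held against this step: the sum, 17.2 kcal/mol, lies 2.7 kcal/mol from the barrier at B3LYP-D3(BJ)/def2-TZVP, 19.9 kcal/mol: outside the allowance. On the same geometries the more reliable ωB97M-V/def2-TZVP gives this step a barrier of 27.4 kcal/mol.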